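Let me look at the drawing. `c1[nH]c(C2=N/C(=C\N(CC3CCCCC3)[C:9]([O:2][C:3](C)(C)[CH3:5])=[O:6])C(=C2)OC)cc1>>[O:2]=[C:9]([OH:6])N(CC1CCCCC1)/C=C1\N=C(c2[nH]ccc2)C=C1OC.[CH2:5]=[C:3](C)C` C9 is a carbonyl carbon. It carries O6 as its double-bonded oxygen, O2 as its single-bonded oxygen, and a nitrogen that also bears a cyclohexylmethyl group. O2 is bonded to C3. C3 bears two methyl groups and C5. C5 is a third methyl carbon, and H5 is one of its hydrogens. The reaction is a loss of isobutene from a tert-butyl carbamate.

What has to change? O6-H5 forms. O2-C3 breaks. C5-H5 breaks. That makes one bond formed and two broken. C9-O6 becomes a single bond. C9-O2 rises to a double bond. C3-C5 turns into a double bond. I have two questions to settle. How long are the forming and breaking bonds at the transition state? And how high is the barrier?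

I take the reactant side now. It has an O2-C3 separation of 1.47 Å at the reactant end of the path and C5-H5 measuring 1.09 Å in the path's first minimum. On the product side I note an O6-H5 length of 0.98 Å at the end of the path. The saddle point shows 1.40 Å for O6-H5 and 2.20 Å for O2-C3 and 1.25 Å for C5-H5 at the saddle point.

Lengths are settled, so I turn to bonding. I note that GFN2-xTB gave the Wiberg bond orders. How far has each bond changed in that same picture? I read a bond order of 0.28 for O6-H5 at the saddle, a bond order of 0.19 for O2-C3 and a bond order of 0.54 for C5-H5.

Now I check C9-O6, C9-O2 and C3-C5. The computation shows a bond order of 1.36 for C9-O6, a bond order of 1.46 for C9-O2 and a bond order of 1.37 for C3-C5.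

Now the energy. I fix the terms: barriers start from the reactant-side minimum, in gas-phase electronic energy. Both energies and geometries were obtained with a neural network potential, OrbMol v2. The potential was built to copy ωB97M-V in def2-TZVPD. Each electronic energy holds a correction from a small network taught on similar steps at the potential's target DFT level. How high is the climb? The computation finds an activation barrier of 40.4 kcal/mol. And what about the products? Computed, the step has a reaction energy of 11.8 kcal/mol from start to end of the path, with the products still together as one complex. One initial conformer stands behind the barrier. Zero-point energy is not part of the electronic energies, while a hydrogen moves in this step.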